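Let us start with what stands on the board. One partner is dihydrogen, `[H][H]`, and there is nothing on it but Ha and Hb. The other is `[H]/[N:8]=[C:1]1\N[C:5]1=[C:7]=C`. It has a ring of three atoms, made of C1, C5 and a ring nitrogen that carries a hydrogen. C1 bears an exocyclic imine, with N8 as its nitrogen. C5 bears an exocyclic double bond to C7, and C7 is doubly bonded again to a terminal methylene carbon. So N8, C1, C5 and C7 make a chain of four atoms with a double bond at each end.

Now the product, `C=[CH:7][C:5]1=[C:1]([NH2:8])N1`. Ha-Hb breaks. N8-Ha forms, which turns the imine nitrogen into an amino group. C7-Hb forms, which leaves a vinyl group on C5. Within the chain, C1-N8 drops to a single bond, C5-C7 drops to a single bond, and C1-C5 rises to a double bond inside the ring. The reacting atoms close a ring of six at the saddle point.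

What would one expect from the drawings alone? The forecaster reasoned that the strong bond of dihydrogen would have to be stretched a good way before the new bonds pay anything back, so the barrier should be high. It thought that a polarised chain would take something off that barrier. The forecaster pictured the nitrogen engaging its hydrogen at the outset, with the dihydrogen bond expected to lengthen as that contact develops. The bond to carbon was expected to close at the end, so the forecaster concluded that Ha-Hb would change before C7-Hb. The forecaster judged the driving force to be small and therefore expected the transition state to sit midway. It reasoned that all changes would pass through one saddle with no intermediate, so the path should run in one stage.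

Now we walk along the path, and we need our conventions: barriers are counted from the complex of the two partners; unless something else is named they are given in electronic energy, in the gas phase, at B3LYP-D3(BJ)/def2-SVP. Also, charges are IAO charges and bond orders are Wiberg bond orders in the IAO basis.

We look at the two contacts of dihydrogen with the ends of the chain near the reactant end: at 4% of the stretch of the path in which the bonds change the electronic energy at B3LYP-D3(BJ)/def2-SVP in the gas phase is 27.8 kcal/mol above the complex of the two partners, with C7-Hb at 2.13 Å (bond order 0.04), N8-Ha at 1.93 Å (0.07), Ha-Hb at 0.80 Å (0.91).

Next we ask how high the top is. In the calculation we find a 40.8 kcal/mol barrier in electronic energy above the complex of the two partners at B3LYP-D3(BJ)/def2-SVP in the gas phase. Beside it stands a 44.7 kcal/mol barrier in electronic energy above the complex of the two partners at ωB97M-V/def2-TZVP//B3LYP-D3(BJ)/def2-SVP in the gas phase. On the height, the blind forecast of 42.0 kcal/mol for the barrier in electronic energy above the complex of the two partners at B3LYP-D3(BJ)/def2-SVP in the gas phase lies 1.2 kcal/mol over the calculated value and counts as a hit.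

Where on the path is that top? The transition state comes at 58% of the stretch of the path in which the bonds change. The blind forecast that the transition state would be central does not hold: judged by how far the bond changes have come, the transition state is early.

Then the two new bonds to hydrogen, set against each other: along the path C7-Hb and N8-Ha change together. Turning to the dihydrogen bond and the bond to carbon: the blind forecast that Ha-Hb would change before C7-Hb along the path stays open: the calculation does not settle it.

As for the number of stages, the forecast that the path would run in one stage holds: the path has a single stage.

Finally we look at the same three distances at the product end, where at 99% of the stretch of the path in which the bonds change the electronic energy at B3LYP-D3(BJ)/def2-SVP in the gas phase is 5.9 kcal/mol above the complex of the two partners, with C7-Hb at 1.16 Å (bond order 0.87), N8-Ha at 1.05 Å (0.84), Ha-Hb at 1.59 Å (0.04).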